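The forecaster thought at once of a formyl group moving from nitrogen to carbon while a small ring is sewn shut. The starting material is `C/[C:8](=[CH:7]\O)C[NH:9][CH:4]=O`, an enol whose double bond runs between C8 and C7, with a methylene group linking C8 to the formamide nitrogen N9. The product is `C[C@:8]1([C@@H:7](O)[CH:4]=O)C[NH:9]1`, an aziridine carrying a hydroxy aldehyde side chain. Read off the drawings, C4-C7 forms, N9-C8 forms and N9-C4 breaks. The hydroxyl group stays on C7 and the methyl group stays on C8.

The forecaster reasoned that the amide bond would be costly to break, since the nitrogen lone pair was thought to be shared with the carbonyl group. It reasoned that the price of making the aziridine should already be partly paid on the way up. The forecaster judged the enol carbon a weak nucleophile and the formamide carbon a poor electrophile, and it expected any separation of charge to find no support with neither acid nor base at hand. In the forecaster's view the methyl and hydroxyl groups would give only mild help. From these points the forecaster inferred that the climb would be a hard one. The forecaster argued that the product should sit above the starting material, and it expected a saddle point looking like the product. The forecaster concluded that the amide bond should then be well stretched at the top, and that the new bond from nitrogen to C8 should already be fairly short.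

Now to the computed path. The reacting atoms C4, C7, C8 and N9 form a ring of four atoms at the saddle point, and the path runs in one stage. The geometry comes before any energy. For the ring-closing bond, the optimised saddle point has an N9-C8 distance of 1.83 Å at the transition state, against an N9-C8 distance of 1.47 Å at the product end of the path. On this distance, the blind forecast of 1.95 Å for N9-C8 at the transition state came out 0.12 Å too long, which counts as a hit. The amide bond starts from an N9-C4 distance of 1.36 Å at the reactant end of the path, and at the top of the path the structure shows an N9-C4 distance of 1.58 Å at the transition state. The forecast of 2.05 Å for N9-C4 came out 0.47 Å too long. The third bond, the one that carries the formyl group over to carbon, stands at a C4-C7 distance of 1.76 Å, and the finished product has a C4-C7 distance of 1.53 Å at the product end of the path.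

Lengths say where the atoms are; how much bonding there is between them is a separate question. A word on definitions: the bond orders are of Wiberg's kind, in the IAO basis and the charges are IAO charges, at B3LYP-D3(BJ)/def2-SVP. By this count the saddle point has a C4-C7 bond order of 0.64 at the transition state and an N9-C8 bond order of 0.48. The amide bond keeps an N9-C4 bond order of 0.76, and the former double bond of the enol is found with a C8-C7 bond order of 1.14. Put as progress, C4-C7 has covered 68% of the way to its product bond order, while N9-C8 has covered 49% of the way to its product bond order. For the breaking bond, N9-C4 has covered 39% of the way to its product bond order. Over the set, the three forming and breaking bonds have made 52% of their change in bond order on average, and the analysis assigns a synchronicity of 0.85 at the transition state. As to where the saddle point lies on the path, the blind forecast that the transition state would be late does not hold: the transition state is central.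

What remains is the height of the hill. The convention comes once: energies are given in electronic energy at M06-2X/def2-TZVP//B3LYP-D3(BJ)/def2-SVP in the gas phase, unless something else is named, and a barrier is counted from the minimum at the reactant end of the path. The two ends of the path are separated by a reaction energy in electronic energy between the minima at the two ends of the path at M06-2X/def2-TZVP//B3LYP-D3(BJ)/def2-SVP in the gas phase that comes to 24.3 kcal/mol. The method used for the geometry itself yields a barrier of 73.9 kcal/mol in electronic energy above the minimum at the reactant end of the path at B3LYP-D3(BJ)/def2-SVP in the gas phase. A second functional on the same structures returns a barrier of 71.7 kcal/mol in electronic energy above the minimum at the reactant end of the path at ωB97M-V/def2-TZVP//B3LYP-D3(BJ)/def2-SVP in the gas phase. The reference method of this account arrives at a barrier of 72.9 kcal/mol in electronic energy above the minimum at the reactant end of the path at M06-2X/def2-TZVP//B3LYP-D3(BJ)/def2-SVP in the gas phase. Against that figure, the blind forecast of 42.0 kcal/mol for the barrier in electronic energy above the minimum at the reactant end of the path at M06-2X/def2-TZVP//B3LYP-D3(BJ)/def2-SVP in the gas phase came out 30.9 kcal/mol too low.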